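`O=[C:9]1[CH2:8][C:7](C2CCC2)=[C:3](Cl)[CH2:2][O:4]1>>O=[C:9]=[O:4].Cl[C:3]([C:7](C1CCC1)=[CH2:8])=[CH2:2]`

`CO[C:7]1=[C:3](Cl)[CH2:2][O:4][C:9](=O)[CH2:8]1>>CO[C:7]([C:3](Cl)=[CH2:2])=[CH2:8].O=[C:9]=[O:4]`

One class holds both reactions shown: taken from left to right as drawn, either one is a retro-hetero-Diels-Alder loss of carbon dioxide from a 3,6-dihydro-2-pyranone to a diene.

The cyclobutyl member and the methoxy member share one skeleton on the left-hand side: a single molecule built on a six-membered ring that holds one oxygen atom, a carbonyl group and a carbon-carbon double bond with chlorine at one end. On the right-hand side of each stand two molecules, carbon dioxide and an open-chain diene. Carbon dioxide takes C9, O4 and the carbonyl oxygen; the diene takes C2, C3, C7 and C8. Two ring bonds are gone on the right-hand side, C8-C9 and C2-O4. C8-C7 rises to a double bond, C3-C2 rises to a double bond, and O4-C9 rises to a double bond. C7-C3 drops to a single bond. The one group changed is the substituent on C7: a cyclobutyl ring, joined through one of its carbons, in the cyclobutyl member, and a methoxy group, joined through its oxygen, in the methoxy member. On both sides of each reaction that group sits on C7, itself an atom whose bonds change: one end of the ring double bond on the left-hand side, an inner carbon of the diene on the right-hand side.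

Neither the level nor the medium changes: each number is a reaction energy at B3LYP-D3(BJ)/def2-SVP in the gas phase; the same structures, optimised at B3LYP-D3(BJ)/def2-SVP, are used for both kinds of energy, and the harmonic frequencies come from that level; which member has the lower, that is the more negative, reaction energy is said only for differences above 1.0 kcal/mol; a reaction energy is, for both members, the difference between the separate, relaxed molecules of the two sides, left-hand side subtracted from right-hand side; each free energy is that of ideal gases at 1 atm and 298.15 K; where one molecule becomes two, vibration is traded for the free motion of a further molecule, and the entropy so gained puts the reaction energy in free energy below the electronic one.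

The cyclobutyl member's reaction energy in electronic energy amounts to 3.9 kcal/mol, the methoxy member's to -1.4 kcal/mol: the methoxy member is lower in reaction energy by 5.3 kcal/mol.

Taken in free energy, the reaction energy is -10.2 kcal/mol in the cyclobutyl member's case and -15.6 kcal/mol in the methoxy member's; the difference comes to 5.4 kcal/mol, and the lower value belongs to the methoxy member.

The methoxy member's reaction energy less the cyclobutyl member's equals the energy of an exchange on paper, in which the methoxy member's reaction runs forwards and the cyclobutyl member's backwards.

The cyclobutyl member's reaction energy shifts by -14.1 kcal/mol between electronic energy and free energy; the methoxy member's shifts by -14.2 kcal/mol; the difference between the two changes by 0.1 kcal/mol, from -5.3 kcal/mol to -5.4 kcal/mol.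

For this class the count runs over 300 pairs, which draw on 247 reactions: one reaction energy shifts by 14.4 kcal/mol and a pair's difference by 0.5 kcal/mol (median sizes); in eight pairs out of ten the difference changes by 1.2 kcal/mol at most; a lower member is named in electronic energy in 215 pairs; in free energy that member stays lower in 176, gives way in 1, and the call is too close in 38; this pair was itself counted.

In the case of one more pair from this class, the difference in free energy can be put equal to the one in electronic energy, a rule that is off by 1.2 kcal/mol or less eight times out of ten; the ranking is kept in 176 of 215 ranked pairs; one reaction energy alone shifts by 14.4 kcal/mol in the median, at least double the 0.5 kcal/mol of a difference; whether the harmonic treatment is right in itself, these counts do not say.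

The rule, applied to this pair, misses by 0.1 kcal/mol, within the 1.2 kcal/mol allowed; in electronic energy as in free energy, the lower reaction energy belongs to the methoxy member.

How often such an estimate holds was counted on some computed cases of the class; for further cases it may hold less often.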